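Begin with the ring in which the bonds change, and keep the drawing in front of you: `CO[B:7](OC)[CH2:9][C:8]#[C:3]C.FC(F)[CH:1]=[O:2]>>CO[B:7](OC)[O:2][C@H:1](C(F)F)[C:3](C)=[C:8]=[CH2:9]`. At the saddle point the reacting atoms form a ring of six: B7, C9, C8, C3, C1 and O2. As drawn, from left to right, this step is a propargylboration of an aldehyde, in which the far end of the triple bond takes the carbonyl carbon over a ring of six.

What can you read off the two sides? On the left, B7 holds two methoxy groups and C9. C9 is joined to C8, and a triple bond runs from C8 to C3, which carries a methyl group. The aldehyde has its double bond between C1 and O2, and C1 also carries the difluoromethyl group. Which bonds must change? C3-C1 forms, B7-O2 forms, and C9-B7 breaks. That makes two new bonds and one lost. The drawing also shows changes in bond type. C8-C9 rises to a double bond, and O2-C1 drops to a single bond. C3-C8 is drawn triple on the left and double on the right. The product has C3, C8 and C9 in a chain of two double bonds, and B7 is bonded to O2.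

Where does the calculation stand? The saddle point and the minima on both sides were optimised at B3LYP-D3(BJ)/def2-SVP, and each other level you meet here is a single point on those geometries. The level is B3LYP-D3(BJ)/def2-SVP in the gas phase, the energies are given in electronic energy and a barrier is counted from the complex of the two partners, unless something else is named. Two questions are open. How high is the saddle point above the complex? And how much does that number differ from level to level?

Take the shifts before the barriers. Start with the two levels that differ from the geometry's own in basis set alone. In electronic energy in the gas phase, the change from B3LYP-D3(BJ)/def2-SVP to B3LYP-D3(BJ)/6-31G(d)//B3LYP-D3(BJ)/def2-SVP moves the barrier, counted from the complex of the two partners, by 0.4 kcal/mol: the two values count as about the same. What about the second basis set? In electronic energy in the gas phase, the change from B3LYP-D3(BJ)/def2-SVP to B3LYP-D3(BJ)/def2-TZVP//B3LYP-D3(BJ)/def2-SVP raises the barrier, counted from the complex of the two partners, by 2.9 kcal/mol. Now turn to the two levels whose names carry another functional, each with its own basis set. In electronic energy in the gas phase, the change from B3LYP-D3(BJ)/def2-SVP to M06-2X/6-311+G(d,p)//B3LYP-D3(BJ)/def2-SVP raises the barrier, counted from the complex of the two partners, by 3.0 kcal/mol. And the second of these levels? In electronic energy in the gas phase, the change from B3LYP-D3(BJ)/def2-SVP to PBE0-D3(BJ)/def2-TZVP//B3LYP-D3(BJ)/def2-SVP moves the barrier, counted from the complex of the two partners, by 0.9 kcal/mol: the two values count as about the same.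

What do the barriers themselves come to? On the geometries optimised at B3LYP-D3(BJ)/def2-SVP, the saddle point's and those of the minima on both sides, the barrier in electronic energy above the complex of the two partners in the gas phase comes to 10.0 kcal/mol at B3LYP-D3(BJ)/def2-SVP, 9.6 kcal/mol at B3LYP-D3(BJ)/6-31G(d), 12.9 kcal/mol at B3LYP-D3(BJ)/def2-TZVP, 13.0 kcal/mol at M06-2X/6-311+G(d,p) and 9.1 kcal/mol at PBE0-D3(BJ)/def2-TZVP.

Now go to the other end of the path: what separates the two minima? The starting figure is a reaction energy that comes to -39.9 kcal/mol in electronic energy between the minima at the two ends of the path at B3LYP-D3(BJ)/def2-SVP in the gas phase. Beside it stands a reaction energy that comes to -39.9 kcal/mol in electronic energy between the minima at the two ends of the path at B3LYP-D3(BJ)/6-31G(d)//B3LYP-D3(BJ)/def2-SVP in the gas phase. Next comes a reaction energy that comes to -37.0 kcal/mol in electronic energy between the minima at the two ends of the path at B3LYP-D3(BJ)/def2-TZVP//B3LYP-D3(BJ)/def2-SVP in the gas phase. Then you have a reaction energy that comes to -38.8 kcal/mol in electronic energy between the minima at the two ends of the path at M06-2X/6-311+G(d,p)//B3LYP-D3(BJ)/def2-SVP in the gas phase. The fifth entry is a reaction energy that comes to -40.6 kcal/mol in electronic energy between the minima at the two ends of the path at PBE0-D3(BJ)/def2-TZVP//B3LYP-D3(BJ)/def2-SVP in the gas phase.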